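`Fc1c[c:3]2c(cc1-c1cccc(Cl)c1)[c:10]([C:9](=[O:2])[O-:7])[n:6][o:1]2`

Let us start with what has to go: two bonds break, C9-C10 and N6-O1, and the drawing shows none that forms, in this reaction: `Fc1c[c:3]2c(cc1-c1cccc(Cl)c1)[c:10]([C:9](=[O:2])[O-:7])[n:6][o:1]2>>[O:2]=[C:9]=[O:7].Fc1c[c:3]([O-:1])c([C:10]#[N:6])cc1-c1cccc(Cl)c1`. As drawn, from left to right, this step is a Kemp decarboxylation, in which a 1,2-benzisoxazole-3-carboxylate loses carbon dioxide as the N-O bond breaks, drawn as one step.

Let us walk the connections on the board. In the reactant, C10 carries C9, and C9 carries O2 and O7, with the formal negative charge on O7. C10 is bonded to N6, N6 to O1, and O1 to C3. C3 belongs to the benzene ring that also holds the fluorine and the chlorophenyl group. On the right-hand side, C9 has gone off with O2 and O7 as carbon dioxide, C10 and N6 stand in the cyano group, and O1 bears the negative charge on C3. O7-C9 rises to a double bond on the way across.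

That leaves us with questions. Do the two breaks happen in a single passage, or does the path stop somewhere between them? If it is a single passage, which of C9-C10 and N6-O1 has gone further at the saddle point? How much negative charge has reached O1 by then?

We need one convention for what comes next: by bond order is meant the Wiberg bond order in the IAO basis, by charge the IAO charge, at B3LYP-D3(BJ)/ma-def2-SVP (with p functions on hydrogen). Take the path itself: the path has a single stage, and its saddle point has a single imaginary frequency of 399i cm-1.

Our starting structure has a C9-C10 distance of 1.53 Å at the reactant end of the path and an N6-O1 distance of 1.41 Å. The optimised transition state has lengths of 1.79 Å for C9-C10 and 2.10 Å for N6-O1 at the transition state. Now the motion across the saddle point: C9-C10 makes up 44% of the stretching of the two breaking bonds in the imaginary mode, and N6-O1 makes up 56% of the stretching of the two breaking bonds in the imaginary mode.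

Which breaking bond has come further? At the transition state we find a C9-C10 bond order of 0.52 at the transition state and an N6-O1 bond order of 0.37. C9-C10 has made 43% of its change in bond order, and N6-O1 has made 65% of its change in bond order. Along the path C9-C10 lags behind N6-O1. In the calculation the two breaks come with a synchronicity of 0.80 at the transition state. As for the place of this point between the two ends, on average the two breaking bonds stand at 54% of their change in bond order at the transition state, and this is a central transition state.

Now the atoms that stay joined. The same structure has a C10-N6 bond order of 2.12 at the transition state and an O7-C9 bond order of 1.65.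

Back to our question on the oxygen of the ring. The calculation places a charge of -0.20 e on O1 at the reactant end of the path and a charge of -0.50 e on O1 at the transition state.

Now the energy. For every figure from here on, energies are given in electronic energy at ωB97M-V/def2-TZVP//B3LYP-D3(BJ)/ma-def2-SVP (with p functions on hydrogen) in a conductor-like polarizable continuum model of acetonitrile and a barrier is counted from the reactant at its lowest located minimum, unless something else is named; the geometries were optimised in that medium too. How high is the climb to the saddle point? The computed step requires a barrier of 26.4 kcal/mol above the reactant at its lowest located minimum, in electronic energy at ωB97M-V/def2-TZVP//B3LYP-D3(BJ)/ma-def2-SVP (with p functions on hydrogen) in a conductor-like polarizable continuum model of acetonitrile. And where does it finish? The step ends with a -26.0 kcal/mol reaction energy between the separate, relaxed molecules of the two sides, in electronic energy at ωB97M-V/def2-TZVP//B3LYP-D3(BJ)/ma-def2-SVP (with p functions on hydrogen) in a conductor-like polarizable continuum model of acetonitrile.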